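`C[C:8]#[N+:4][C-:9](c1cccnc1)[CH:6]=[CH2:7]`

Which bonds have to be made and which have to be broken, among C8-C7, C9-C6, C8-N4, C6-C7 and C9-N4, in `C[C:8]#[N+:4][C-:9](c1cccnc1)[CH:6]=[CH2:7]>>C[C:8]1=[N:4][C:9](c2cccnc2)=[CH:6][CH2:7]1`?

As drawn, from left to right, this step is a 1,5-electrocyclisation of a C-vinyl nitrile ylide.

What does the reactant, `[CH2:7]=[CH:6][C-:9]([N+:4]#[C:8]C)c1cccnc1`, carry at its reacting atoms? Its reacting atoms form an open chain of five, running C8, N4, C9, C6, C7. A methyl group stands on C8, and a triple bond joins C8 to N4, which carries the formal positive charge. A single bond joins N4 to C9, which carries the formal negative charge. C9 also bears a pyridine ring, attached through a ring carbon with one further ring carbon between that point and the ring nitrogen. The last bond from C9 goes to C6, which has one hydrogen and a double bond to C7, a methylene end.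

Which bond is made? C8-C7 forms, and it joins the two ends of the chain. One new sigma bond is the whole of what is made between these atoms.

Which bond is broken? None of the bonds on this list breaks; each of the other four stays in place between its two atoms.

What then becomes of those four? C8-N4 drops from a triple to a double bond. C6-C7 drops to a single bond. C9-C6 rises to a double bond. C9-N4 is drawn as a single bond on both sides.

What is new in the product, `C[C:8]1=[N:4][C:9](c2cccnc2)=[CH:6][CH2:7]1`? It has a five-membered ring of one nitrogen and four carbons, closed by C8-C7. N4 and C9 bear no formal charge in it, and C7 is now a ring methylene.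

In this class one molecule passes through the saddle point; level, geometries and harmonic frequencies: B3LYP-D3(BJ)/def2-SVP; an ideal gas, 298.15 K, 1 atm; barriers count from the reactant at its lowest located minimum. A Gibbs free energy of activation adds to the electronic barrier the changes in zero-point energy, thermal enthalpy and, times minus the temperature, entropy. In electronic energy 11.5 kcal/mol, in free energy 12.2 kcal/mol: this reaction's correction comes to +0.7 kcal/mol. One molecule keeps its translation and nearly all its rotation: the entropy term alone comes to +1.9 kcal/mol. In the 66 reactions counted for this class the median correction is +0.7 kcal/mol, four in five from -0.2 kcal/mol to +1.0 kcal/mol; here it lies inside that range. For a further reaction of the class: its electronic barrier plus 0.7 kcal/mol, margin 0.9 kcal/mol: enough in at least four of five counted reactions. Here: 11.5 kcal/mol plus 0.7 kcal/mol makes 12.2 kcal/mol, against 12.2 kcal/mol computed: 0.0 kcal/mol apart, inside the margin.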